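On seeing the two structures, the forecaster thought of a ring closure in which an ylide adds across an alkene. We put both molecules on the whiteboard and name them: partner A is `[CH2-:5]/[N+:1](C)=[CH:8]\C#N`, which bears N1, C5 and C8, and partner B is `[CH2:4]=[CH:7]C1CC1`, which bears C4 and C7. The drawn product is `C[N:1]1[CH2:5][CH2:4][C@H:7](C2CC2)[C@@H:8]1C#N`, a five-membered ring that holds N1, C5, C4, C7 and C8. Two new bonds are needed for it: C5-C4 forms, and C8-C7 forms as well. In partner A, C5 is a methylene end and C8 carries the cyano group. In partner B, C4 is the unsubstituted end of the alkene and C7 carries the cyclopropyl ring.

The forecaster reasoned, probably mistakenly, that C5 would carry the greater part of the negative charge and would act as the nucleophilic end, a role that in such an ylide usually falls to the cyano-bearing carbon, C8. It reasoned that the cyano group would pull charge away from C8. The forecaster argued that the cyclopropyl group could steady electron deficiency growing at C7. From this it expected C5 to attack C4, and it expected the contact between C8 and C7 to stay the longer of the two at the saddle point. On the energy, the forecaster judged that an alkene with no activating group would be a moderately reactive partner, and that the cyano group would steady the ylide and make it less reactive still. A moderate barrier was therefore expected. The forecaster thought that both new bonds would still be longer than finished single bonds and that charge would be only partly reorganised, so it expected a central transition state.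

Now we turn to the exo saddle point itself and look at the geometry. The optimised structure has C8-C7 measuring 2.64 Å at the transition state. On that contact, the forecast of 2.45 Å for C8-C7 was 0.19 Å too short. The other contact is C5-C4 measuring 2.25 Å, and the forecast of 2.15 Å for C5-C4 was 0.10 Å too short, which counts as a hit.

Next we ask how far the bonding has come, and for that we need a convention: the charges are IAO charges and the bond orders are of Wiberg's kind, in the IAO basis, at B3LYP-D3(BJ)/def2-SVP. In the calculation, C8-C7 has made 22% of its change in bond order at the transition state, and C5-C4 has made 34% of its change in bond order. We can also write that on average the two forming bonds stand at 28% of their change in bond order. Regarding the position along the path, the blind forecast that the transition state would be central does not hold: the saddle point is early.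

What remains on the board is the height of the climb. Our convention for energies: barriers are counted from the separated molecules; unless something else is named they are given in electronic energy, in the gas phase, at ωB97M-V/def2-TZVP//B3LYP-D3(BJ)/def2-SVP. The computed result is a barrier in electronic energy above the separated molecules at ωB97M-V/def2-TZVP//B3LYP-D3(BJ)/def2-SVP in the gas phase that comes to 3.0 kcal/mol. The blind forecast of 15.0 kcal/mol for the barrier in electronic energy above the separated molecules at ωB97M-V/def2-TZVP//B3LYP-D3(BJ)/def2-SVP in the gas phase was 12.0 kcal/mol too high.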